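`O=[C:3]=[CH:5]F.CC(C)(C)OC[CH:4]=[O:1]>>CC(C)(C)OC[C@H:4]1[C@H:5](F)[C:3](=O)[O:1]1`

`O=[C:3]=[CH:5]C(F)(F)F.CC(C)(C)OC[CH:4]=[O:1]>>CC(C)(C)OC[C@@H:4]1[C@@H:5](C(F)(F)F)[C:3](=O)[O:1]1`

One class holds both reactions shown: taken from left to right as drawn, either one is a [2+2] cycloaddition of a ketene with a carbonyl compound to a beta-lactone.

The one change between the two structures is the group on C5: a fluorine atom in the fluoro member, a trifluoromethyl group in the trifluoromethyl member. Each left-hand side holds two separate molecules. One is the ketene, in which C3 carries a doubly bonded oxygen and is doubly bonded to C5, while C5 carries a hydrogen and the varied group. The other is the same aldehyde in both reactions, with its carbonyl made up of C4 and O1; C4 carries a hydrogen and a methylene carbon, which is linked through an ether oxygen to a tert-butyl group. Each right-hand side holds one molecule, a beta-lactone with a four-membered ring. Its ring atoms, in order, are C3, C5, C4 and O1. Two bonds stand on the right-hand side that the left-hand side lacks, in both members: C5-C4 forms, and C3-O1 forms. C5-C3 drops to a single bond, and C4-O1 drops to a single bond. On the left-hand side the varied group stands directly on C5, a ketene carbon whose bonds change. On the right-hand side it stands on that same atom, now a ring carbon bonded to C3 and C4. In the fluoro member the fluorine is bonded to C5 itself; in the trifluoromethyl member the carbon of the group is bonded to C5, and the three fluorines are bonded to that group carbon.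

Structures are not part of the comparison: reactants and products are those optimised at B3LYP-D3(BJ)/def2-SVP for both levels; both reaction energies are defined alike: the difference between the separate, relaxed molecules of the two sides, with the left-hand side subtracted; what is compared throughout is the electronic reaction energy in the gas phase; reaction energies are ranked with their signs, the more negative being the lower, and not ranked at 1.0 kcal/mol or less apart.

The fluoro member's reaction energy at B3LYP/def2-SVP amounts to -43.5 kcal/mol, the trifluoromethyl member's to -31.6 kcal/mol; the fluoro member's reaction energy is the lower of the two, by 11.9 kcal/mol.

The reaction energies at B3LYP-D3(BJ)/def2-SVP are -47.6 kcal/mol (the fluoro member) and -37.0 kcal/mol (the trifluoromethyl member): the fluoro member is lower in reaction energy by 10.6 kcal/mol.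

The difference, the trifluoromethyl member's reaction energy less the fluoro member's, is itself a reaction energy: that of a formal exchange, the trifluoromethyl member's reaction run forwards and the fluoro member's run backwards.

The step from B3LYP/def2-SVP to B3LYP-D3(BJ)/def2-SVP changes the reaction energy of the fluoro member by -4.1 kcal/mol and that of the trifluoromethyl member by -5.4 kcal/mol; the difference was +11.9 kcal/mol and becomes +10.6 kcal/mol: a change of 1.3 kcal/mol.

From 357 reactions of this class 461 pairs were formed and counted: signs aside, the median is 5.4 kcal/mol for a reaction energy's shift and 0.9 kcal/mol for a difference's change, and 1.5 kcal/mol bounds the change in eight pairs out of ten; of 396 pairs with a lower member at B3LYP/def2-SVP, that member is still the lower at B3LYP-D3(BJ)/def2-SVP in 379, the other one in none, and the call is too close in 17; this pair is part of that count.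

Given a further pair from this class, take the difference as it stands at B3LYP/def2-SVP and use that value at B3LYP-D3(BJ)/def2-SVP: eight pairs out of ten stay within 1.5 kcal/mol; the lower member stays the lower in 379 of 396 pairs that can be ranked; for a single reaction energy the median shift is 5.4 kcal/mol, two times the difference's 0.9 kcal/mol or more; the 1.5 kcal/mol reflects how the differences scatter, not how accurate either level is.

This pair's own difference changes by 1.3 kcal/mol between the two settings, within the rule's 1.5 kcal/mol; at B3LYP/def2-SVP as at B3LYP-D3(BJ)/def2-SVP, the lower reaction energy belongs to the fluoro member.

How often such an estimate holds was counted on some computed cases of the class; for further cases it may hold less often.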